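On the drawing `c1cc(ccc1C(/[CH:9]=[CH:3]/c1c(OC)c2c(occ2)c(OC)c1)=O)C#N.[CH:5]1=[CH:4]C[CH:8]=[CH:7]1>>[C@@H:4]12[C@H:9](C(=O)c3ccc(C#N)cc3)[C@@H:3](c3c(OC)c4c(c(c3)OC)occ4)[C@H:8](C2)[CH:7]=[CH:5]1` the forecaster pictured cyclopentadiene as the diene and the carbon-carbon double bond of the aryl enone as the dienophile. The forecaster was shown the drawings, the bonds that change, the method and what was asked, and no number. The reaction is a Diels-Alder reaction.

In the substrate C3 and C9 are the two alkene carbons, and C9 carries the ketone carbonyl. In the cyclopentadiene C8 and C4 are the ends of the diene. Two bonds form, C3-C8 and C9-C4. C3-C9 drops to a single bond, C7-C5 rises to a double bond, and C8-C7 and C5-C4 drop to single bonds.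

The forecaster reasoned that both new bonds would form in a single step. The forecaster reasoned that the ketone would polarise the alkene and make C3 the more electrophilic end. The cyano group on the aroyl ring should sharpen this effect slightly by pulling electron density from the carbonyl. The forecaster expected C3-C8 to be shorter than C9-C4 in the transition structure. The dimethoxybenzofuran ring on C3 should work against this, since it would donate into the enone and reduce the electrophilicity of C3. Its conjugation would also be partly given up as C3 pyramidalised. These factors should moderate the difference between the two lengths and raise the barrier. The forecaster expected a clear difference all the same, short of an extreme one. The forecaster judged cyclopentadiene a highly reactive, pre-organised diene. Contact between the large aromatic groups and the diene should also reduce the barrier through dispersion. The forecaster reasoned that an electronic energy in the gas phase would carry no entropy penalty.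

The neural network potential OrbMol v2 gave structures and energies. The potential approximates ωB97M-V/def2-TZVPD. A small network trained on similar steps at the potential's target DFT level corrected both geometries and energies. The measure is gas-phase electronic energy, from the separate molecules.

This step has a barrier of 11.7 kcal/mol. The blind forecast of 13.0 kcal/mol for the barrier ended up 1.3 kcal/mol too high. For the whole step the calculation finds a reaction energy that comes to -27.0 kcal/mol between the separate, relaxed molecules of the two sides. The barrier comes from a single initial conformer.

The charges and the Wiberg bond orders are those of GFN2-xTB. The substrate's alkene appears as C3-C9 with a bond order of 1.39 at the saddle point. In the ring of the cyclopentadiene the optimised structure has C8-C7 with a bond order of 1.41, C7-C5 with a bond order of 1.41 and C5-C4 with a bond order of 1.49. The two forming bonds appear as C3-C8 with a bond order of 0.38 and C9-C4 with a bond order of 0.25.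

The product has C3-C8 of length 1.57 Å at the end of the path and a C9-C4 distance of 1.58 Å at the end of the path. The saddle point has C3-C8 measuring 2.07 Å. The guess of 2.13 Å for C3-C8 lay 0.06 Å too long. The other new bond appears with C9-C4 measuring 2.34 Å in the transition structure. The forecast of 2.48 Å for C9-C4 proved 0.14 Å too long. The carbonyl group on the alkene lies away from the diene (exo), and the other approach is not told here.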